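Question: for the hydrogen shift `Clc1ccc([C:9](=[CH2:3])/[CH:7]=[CH:5]\[CH3:8])cc1>>Clc1ccc(/[C:9]([CH3:3])=[CH:7]/[CH:5]=[CH2:8])cc1`, what number is meant by the barrier, and how does it depend on the kind of energy and on the starting point of the count?

Start from the drawn structures. In `[CH2:3]=[C:9](/[CH:7]=[CH:5]\[CH3:8])c1ccc(Cl)cc1` the carbon C9 bears the chlorophenyl ring and the methylene end C3. C9 is also joined to C7, and the chain runs on through C5 to the methyl carbon C8, which carries H8. H8-C8 breaks and H8-C3 forms. C9-C3 drops to a single bond and C7-C9 rises to a double bond. C5-C7 drops to a single bond and C8-C5 rises to a double bond. The product `[CH2:8]=[CH:5]/[CH:7]=[C:9](\[CH3:3])c1ccc(Cl)cc1` has a methyl group and the ring on C9 and a vinyl end at C8.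

The forecaster pictured a cyclic hydrogen shift across the diene. The forecaster reasoned that the ring on C9 should stabilise the delocalised array at the saddle point somewhat beyond the localised diene. It expected a further cost for turning the diene into the reactive arrangement. For the reaction energy, the forecaster argued that the product should gain from its trisubstituted double bond and from freeing the cis methyl group, and it thought that the ring might twist out of conjugation.

Now an energy is needed, and with it a convention: energies are given in electronic energy at ωB97M-V/def2-TZVP//B3LYP-D3(BJ)/def2-SVP in the gas phase, unless something else is named, and a barrier is counted from the reactant at its lowest located minimum. At the saddle point the calculation finds a 36.6 kcal/mol barrier in electronic energy above the reactant at its lowest located minimum at ωB97M-V/def2-TZVP//B3LYP-D3(BJ)/def2-SVP in the gas phase. On the height of the climb, the blind forecast of 34.0 kcal/mol for the barrier in electronic energy above the reactant at its lowest located minimum at ωB97M-V/def2-TZVP//B3LYP-D3(BJ)/def2-SVP in the gas phase lies 2.6 kcal/mol under the calculated value.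

Next, the kind of energy is varied. Going from electronic energy to electronic energy with zero-point energy at B3LYP-D3(BJ)/def2-SVP in the gas phase lowers the barrier, counted from the reactant at its lowest located minimum, by 2.5 kcal/mol. With the thermal terms, going from electronic energy to enthalpy at B3LYP-D3(BJ)/def2-SVP in the gas phase lowers the barrier, counted from the reactant at its lowest located minimum, by 3.3 kcal/mol. The next kind yields a 35.1 kcal/mol barrier in free energy (harmonic, 1 atm) above the reactant at its lowest located minimum at ωB97M-V/def2-TZVP//B3LYP-D3(BJ)/def2-SVP in the gas phase. Treating the soft vibrations differently leaves a 34.9 kcal/mol barrier in free energy (low modes after Grimme, 1 atm) above the reactant at its lowest located minimum at ωB97M-V/def2-TZVP//B3LYP-D3(BJ)/def2-SVP in the gas phase. The standard state of a free energy for dissolved species is a fixed reference concentration in place of a fixed reference pressure. With that change the result is a 35.1 kcal/mol barrier in free energy (harmonic, 1 M) above the reactant at its lowest located minimum at ωB97M-V/def2-TZVP//B3LYP-D3(BJ)/def2-SVP in the gas phase.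

The starting point of the count is the other choice. Following the path back from the saddle point, one obtains a 36.9 kcal/mol barrier in electronic energy above the minimum at the reactant end of the path at ωB97M-V/def2-TZVP//B3LYP-D3(BJ)/def2-SVP in the gas phase.

Finally the balance between the two sides. The blind forecast of -3.0 kcal/mol for the reaction energy in electronic energy between the separate, relaxed molecules of the two sides at ωB97M-V/def2-TZVP//B3LYP-D3(BJ)/def2-SVP in the gas phase lies 1.0 kcal/mol under the calculated value and counts as a hit.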